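`c1ccc([C:6]#[N+:1][S-:3])cc1.C/[CH:9]=[CH:2]/C=O`

The job here is to make two new bonds, C6-C9 and S3-C2, and the reaction as drawn is `c1ccc([C:6]#[N+:1][S-:3])cc1.C/[CH:9]=[CH:2]/C=O>>C[C@H:9]1[C:6](c2ccccc2)=[N:1][S:3][C@@H:2]1C=O`.

As drawn, from left to right, this step is a 1,3-dipolar cycloaddition of a nitrile sulfide to an alkene.

Take the partners in turn. The nitrile sulfide `[S-:3][N+:1]#[C:6]c1ccccc1` carries a phenyl ring on C6; C6 is joined by a triple bond to N1, which carries the formal plus charge, and N1 is joined to S3, which carries the formal minus charge. The alkene `C/[CH:9]=[CH:2]/C=O` is a small unsaturated aldehyde: C9 bears the methyl group, C2 bears the aldehyde group, and C9 and C2 share the double bond.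

Reading across the drawing, C9 ends up on C6 and C2 ends up on S3. In the drawn product, C6-N1 goes from a triple to a double bond and C9-C2 drops to a single bond. The methyl group stays on C9, the aldehyde group stays on C2 and the phenyl ring stays on C6. The product `C[C@H:9]1[C:6](c2ccccc2)=[N:1][S:3][C@@H:2]1C=O` holds a five-membered ring. That ring runs from C6 to N1, on to S3, to C2, to C9 and back to C6. The drawing has two stereocentres in it, at C9 and C2. The formal charges on N1 and S3 are gone from the drawn product. No atom is lost from either partner, and everything ends up in one molecule.

A chemist deciding whether to try this wants to know the height of the climb and the position of its top. The ground rules for the numbers come now: the level is B3LYP-D3(BJ)/def2-SVP in the gas phase, the energies are given in electronic energy and a barrier is counted from the complex of the two partners, unless something else is named. Bond orders are Wiberg bond orders in the IAO basis and charges are IAO charges.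

Start with C6-C9 and S3-C2 near the front of the stretch. Once 4% of the stretch of the path in which the bonds change lies behind, the electronic energy at B3LYP-D3(BJ)/def2-SVP in the gas phase has come to 7.6 kcal/mol above the complex of the two partners; C6-C9 measures 2.56 Å (bond order 0.07), S3-C2 measures 2.95 Å (0.06).

How high is the climb over the whole step? The climb comes out as a barrier of 12.7 kcal/mol above the complex of the two partners, in electronic energy at B3LYP-D3(BJ)/def2-SVP in the gas phase. Beside it stands a barrier of 14.5 kcal/mol above the complex of the two partners, in electronic energy at ωB97M-V/def2-TZVP//B3LYP-D3(BJ)/def2-SVP in the gas phase.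

Where does the transition state lie? The transition state comes at 32% of the stretch of the path in which the bonds change.

Is that position early or late? Early or late is judged here by the bond orders: on average the two forming bonds have come 29% of their way at the transition state (early under 40%, late over 60%), which makes it early; the place on the way, in per cent of the stretch, is a second measure.

The path has a single stage.

The transition state is s-cis: the oxygen of the carbonyl group on C2 stands on the same side of its bond to C2 as the double bond C9-C2.

Now look at C6-C9 and S3-C2 again. Once 75% of the stretch of the path in which the bonds change lies behind, the electronic energy at B3LYP-D3(BJ)/def2-SVP in the gas phase has come to 8.3 kcal/mol below the complex of the two partners; C6-C9 measures 1.58 Å (bond order 0.91), S3-C2 measures 2.38 Å (0.67).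

From the point at 75% of that stretch the energy has 21.6 kcal/mol yet to fall to the minimum at the product end of the path. The step has a reaction energy that comes to -29.9 kcal/mol between the minima at the two ends of the path, in electronic energy at B3LYP-D3(BJ)/def2-SVP in the gas phase. B3LYP-D3(BJ)/def2-SVP puts this step's reaction energy too high: on the same geometries ωB97M-V/def2-TZVP gives -41.1 kcal/mol.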